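`C[C@@H:5]1[CH:8]=[C:6](c2ccc(Cl)cc2)[CH2:3][C:2](=O)[O:7]1`

Starting from the reacting atoms, a methyl group and a hydrogen sit on C5, a para-chlorophenyl group sits on C6, and the carbonyl carbon C2 has the methylene carbon C3 beside it: `C[C@@H:5]1[CH:8]=[C:6](c2ccc(Cl)cc2)[CH2:3][C:2](=O)[O:7]1>>C/[CH:5]=[CH:8]\[C:6](c1ccc(Cl)cc1)=[CH2:3].O=[C:2]=[O:7]`. As drawn, from left to right, this step is a retro-hetero-Diels-Alder loss of carbon dioxide from a 3,6-dihydro-2-pyranone to a diene.

The reactant is a six-membered cyclic ester. Its ring runs C5, C8, C6, C3, C2, O7 and back to C5. C5 is the one stereocentre of the reactant, joined to the ring oxygen O7 and to the alkene carbon C8. C8 carries one hydrogen and is double-bonded to C6. C3 links C6 to C2, and C2 carries the carbonyl oxygen outside the ring and is joined to O7.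

Two bonds break in this step: C3-C2 and C5-O7. The ring comes apart into two molecules. One is carbon dioxide, `O=[C:2]=[O:7]`, made up of C2, O7 and the carbonyl oxygen. O7-C2 rises to a double bond. The other is the diene `[CH2:3]=[C:6](/[CH:8]=[CH:5]\C)c1ccc(Cl)cc1`, with the chain C5, C8, C6, C3 as its four diene carbons and C3 as its methylene end. C3-C6 rises to a double bond, C8-C5 rises to a double bond, and C6-C8 drops to a single bond. The diene as drawn has no stereocentre. Its C8-C5 double bond is drawn cis, with the methyl group on C5 and C6 on C8 on the same side.

Nothing was optimised in a solvent model: the gas-phase geometries are kept, and the energy in such a model is computed on them as they are; as its zero a barrier has the reactant at its lowest located minimum; every barrier here is an electronic energy at B3LYP-D3(BJ)/def2-SVP. This step's barrier stands at 38.8 kcal/mol in a conductor-like polarizable continuum model of acetonitrile and at 39.6 kcal/mol in the SMD (solvation model based on density) continuum model of acetonitrile; that makes a shift of +0.8 kcal/mol. Taking the 493 counted steps of the class together, this change of model moves the barrier by +0.7 kcal/mol in the median; +0.3 kcal/mol to +1.1 kcal/mol covers eight of ten steps; this step is one of the counted; it lies within that span. Should a further step of the class come up, to get the barrier in the SMD model of acetonitrile, add 0.7 kcal/mol to the one in the conductor-like model of acetonitrile; the margin on that is 0.4 kcal/mol, the farthest that the span runs from its median; that margin is on the change of model alone; at 0.4 kcal/mol the margin is over half of the median's 0.7 kcal/mol: the rule says which way the barrier shifts rather than how far. For the step at hand, 38.8 kcal/mol plus 0.7 kcal/mol gives 39.5 kcal/mol, and the calculation in the SMD model of acetonitrile has 39.6 kcal/mol, a distance of 0.1 kcal/mol, inside the margin; without the 0.7 kcal/mol of the rule the gap is 0.8 kcal/mol.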